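The bonds to be made in `O=c1c(c(C)[nH]c(=O)[nH]1)/[CH:8]=[CH:1]/C(=O)N[C@@H](CO)CSCCC.[cH:5]1[cH:4][cH:6][cH:9]o1>>c1(c(C)[nH]c([nH]c1=O)=O)[C@H:8]1[C@H:5]2O[C@H:9]([CH:6]=[CH:4]2)[C@@H:1]1C(N[C@@H](CO)CSCCC)=O` are C8-C5 and C1-C9. The drawn structures show no bond that breaks outright. C1-C8 turns into a single bond. In the furan ring, C5-C4 becomes a single bond, C6-C9 falls to a single bond, and C4-C6 turns into a double bond. Read left to right, the step is a Diels-Alder reaction.

The groups at the two ends of the alkene differ. C1 carries the amide carbonyl group, and the amide nitrogen bears a chain with a hydroxymethyl group and a propylsulfanylmethyl group. C8 carries a pyrimidine ring with two ring carbonyl groups, two ring nitrogens that bear hydrogen, and a methyl group beside the point of attachment. The furan has no substituent: C5 and C9 are the carbons bonded to the ring oxygen, each with one hydrogen, and C4 and C6 lie between them. In the product that oxygen spans C5 and C9, and the amide and pyrimidine groups stay on C1 and C8.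

Three questions are open. With a different group on each alkene carbon, do the new bonds match in length at the transition state? Which partner gives electrons to the other there? How high is the saddle point, and where does the step finish? The origin of the energies and geometries is the neural network potential OrbMol v2. The potential was trained to match ωB97M-V/def2-TZVPD. A small network taught on similar steps at the potential's target DFT level corrected both geometries and energies.

C8-C5 in the transition structure, 2.06 Å, is shorter than C1-C9, 2.12 Å. For comparison, the calculation places C8-C5 measuring 1.57 Å at the product end and C1-C9 measuring 1.57 Å in the path's last minimum. In the following, GFN2-xTB supplied both the charges and the Wiberg bond orders. The saddle point has C8-C5 with a bond order of 0.40 at the transition state and C1-C9 with a bond order of 0.37. The alkene bond of the substrate appears as C1-C8 with a bond order of 1.38. Within the furan ring the computed structure has C5-C4 with a bond order of 1.29, C4-C6 with a bond order of 1.57 and C6-C9 with a bond order of 1.29. On the question of electrons, the furan has given up electron density at the transition state, and the substrate has taken up electron density at the saddle point.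

The remaining questions concern energy. Gas-phase electronic energy is meant, counted from the separated molecules. For this step the calculation yields a barrier of 23.9 kcal/mol. The product side comes with a -6.0 kcal/mol reaction energy between the separated, relaxed molecules of the two sides. The barrier rests on one starting conformer. The carbonyl group on the alkene lies under the diene (endo), and the other approach is not told here.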